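`C1CC([C:5]([O:4][CH2:3][CH:9]=[CH2:2])=[CH2:6])C1`

What does the group on C5 do to this rearrangement? The reaction to keep in view is the cyclobutyl member, `C1CC([C:5]([O:4][CH2:3][CH:9]=[CH2:2])=[CH2:6])C1>>C1CC([C:5](=[O:4])[CH2:6][CH2:2][CH:9]=[CH2:3])C1`. It starts from `[CH2:2]=[CH:9][CH2:3][O:4][C:5](=[CH2:6])C1CCC1` and ends at `[CH2:3]=[CH:9][CH2:2][CH2:6][C:5](=[O:4])C1CCC1`. The partner case, the 4-methylphenyl member, starts from `[CH2:2]=[CH:9][CH2:3][O:4][C:5](=[CH2:6])c1ccc(C)cc1` and ends at `[CH2:3]=[CH:9][CH2:2][CH2:6][C:5](=[O:4])c1ccc(C)cc1`, and the group on C5 is the one difference.

Reading the drawn structures: C6-C2 forms and O4-C3 breaks. C5-O4 rises to a double bond and C6-C5 drops to a single bond. At the other end, C3-C9 rises to a double bond and C9-C2 drops to a single bond. The reacting atoms form a ring of six atoms at the transition state, a boat in both members.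

Now the position of the change. The group sits directly on C5, a reacting atom, and C5 keeps its three neighbours. Both O4 and C6 are bonded to C5. O4 is one end of the breaking bond, and C6 is one end of the forming bond.

Open points for these notes: how high is each barrier, how far has each of the two bonds come, and where does the step end?

Convention for everything below: unless something else is named, an energy here is an electronic energy at ωB97M-V/def2-TZVP on geometries from B3LYP-D3(BJ)/def2-SVP in the gas phase, and a barrier is counted from the reactant at its lowest located minimum. On the barrier, the calculation says that going from the 4-methylphenyl member to the cyclobutyl member raises the barrier in electronic energy above the reactant at its lowest located minimum at ωB97M-V/def2-TZVP//B3LYP-D3(BJ)/def2-SVP in the gas phase by 3.4 kcal/mol, from 34.2 kcal/mol to 37.6 kcal/mol.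

On to the transition states, with one note on terms: the bond orders are of Wiberg's kind, in the IAO basis and the charges are IAO charges, at B3LYP-D3(BJ)/def2-SVP. O4 sits on the carbon that carries the group, so start with the breaking bond and set the forming bond beside it. Which of the two has come further in the 4-methylphenyl member? O4-C3 is further along than C6-C2 at the transition state of the 4-methylphenyl member. And in the cyclobutyl member? At the transition state of the cyclobutyl member, C6-C2 is less advanced than O4-C3.

Next, distances and charges on the reacting atoms, member against member: the two members are about the same in the C6-C2 distance, the O4-C3 distance, the charge on C6, the charge on O4, the charge on C3 and the charge on C2, all at the transition state. As for the place of the saddle point along the path, the transition state is central in both members.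

Where does the step end? The reaction energy in electronic energy between the separate, relaxed molecules of the two sides at ωB97M-V/def2-TZVP//B3LYP-D3(BJ)/def2-SVP in the gas phase for the 4-methylphenyl member, -21.3 kcal/mol, and that for the cyclobutyl member, -20.4 kcal/mol, are about the same.

Last note, to set beside the barrier figures above: the barrier in electronic energy above the reactant at its lowest located minimum at B3LYP-D3(BJ)/def2-SVP in the gas phase for the 4-methylphenyl member, 28.6 kcal/mol, is lower than that for the cyclobutyl member, 32.1 kcal/mol.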